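Which bonds have to change in `CC[C@@:7]1(c2ccccc2Cl)[CH2:9][C:6](=O)[O:2]1>>CC[C:7](c1ccccc1Cl)=[O:2].O=[C:6]=[CH2:9]`? C9-C7 breaks and O2-C6 breaks. C9-C6 rises to a double bond, and C7-O2 rises to a double bond. You can read the rest off the drawing. In the reactant, C7, C9, C6 and O2 make up a ring of four atoms, C7 carries the ethyl group and the chlorophenyl group, and C6 carries the second oxygen as a carbonyl group. So C7 and O2 end up as the carbonyl group of one product, `CCC(=O)c1ccccc1Cl`, while C6 and C9 end up in the other, `C=C=O`.

As drawn, from left to right, this step is a [2+2] cycloreversion of a beta-lactone to a ketene and a carbonyl compound.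

The saddle point and the minima on both sides were optimised at B3LYP-D3(BJ)/def2-SVP, and every other level you meet today is a single point on those geometries. How high does the saddle point stand above the reactant? And how far does that number differ from level to level? One convention covers what comes next: barriers are counted from the reactant at its lowest located minimum; unless something else is named they are given in electronic energy, in the gas phase, at B3LYP-D3(BJ)/def2-SVP.

On the geometry's own level, the calculation gives a barrier in electronic energy above the reactant at its lowest located minimum at B3LYP-D3(BJ)/def2-SVP in the gas phase that comes to 51.0 kcal/mol. For the whole step you have a reaction energy in electronic energy between the separate, relaxed molecules of the two sides at B3LYP-D3(BJ)/def2-SVP in the gas phase that comes to 30.9 kcal/mol.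

Take the basis set first: on those geometries you get a barrier in electronic energy above the reactant at its lowest located minimum at B3LYP-D3(BJ)/def2-TZVP//B3LYP-D3(BJ)/def2-SVP in the gas phase that comes to 48.2 kcal/mol. Beside it stands a reaction energy in electronic energy between the separate, relaxed molecules of the two sides at B3LYP-D3(BJ)/def2-TZVP//B3LYP-D3(BJ)/def2-SVP in the gas phase that comes to 25.4 kcal/mol. And the shift? In electronic energy in the gas phase, the change from B3LYP-D3(BJ)/def2-SVP to B3LYP-D3(BJ)/def2-TZVP//B3LYP-D3(BJ)/def2-SVP lowers the barrier, counted from the reactant at its lowest located minimum, by 2.8 kcal/mol.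

Next, on the same geometries, you find a barrier in electronic energy above the reactant at its lowest located minimum at PBE0-D3(BJ)/def2-SVP//B3LYP-D3(BJ)/def2-SVP in the gas phase that comes to 57.0 kcal/mol. For the step as a whole there is a reaction energy in electronic energy between the separate, relaxed molecules of the two sides at PBE0-D3(BJ)/def2-SVP//B3LYP-D3(BJ)/def2-SVP in the gas phase that comes to 38.8 kcal/mol. What is the shift this time? In electronic energy in the gas phase, the change from B3LYP-D3(BJ)/def2-SVP to PBE0-D3(BJ)/def2-SVP//B3LYP-D3(BJ)/def2-SVP raises the barrier, counted from the reactant at its lowest located minimum, by 6.0 kcal/mol.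

Now two levels, each with a basis set of its own. With M06-2X/6-31G(d) you get a barrier in electronic energy above the reactant at its lowest located minimum at M06-2X/6-31G(d)//B3LYP-D3(BJ)/def2-SVP in the gas phase that comes to 59.2 kcal/mol. The two sides of the step stand apart by a reaction energy in electronic energy between the separate, relaxed molecules of the two sides at M06-2X/6-31G(d)//B3LYP-D3(BJ)/def2-SVP in the gas phase that comes to 36.2 kcal/mol. Set that barrier against the starting point: in electronic energy in the gas phase, the change from B3LYP-D3(BJ)/def2-SVP to M06-2X/6-31G(d)//B3LYP-D3(BJ)/def2-SVP raises the barrier, counted from the reactant at its lowest located minimum, by 8.2 kcal/mol.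

On the same geometries, the last of them has a barrier in electronic energy above the reactant at its lowest located minimum at ωB97X-D/6-311+G(d,p)//B3LYP-D3(BJ)/def2-SVP in the gas phase that comes to 58.4 kcal/mol. With it goes a reaction energy in electronic energy between the separate, relaxed molecules of the two sides at ωB97X-D/6-311+G(d,p)//B3LYP-D3(BJ)/def2-SVP in the gas phase that comes to 32.4 kcal/mol. How large is this shift? In electronic energy in the gas phase, the change from B3LYP-D3(BJ)/def2-SVP to ωB97X-D/6-311+G(d,p)//B3LYP-D3(BJ)/def2-SVP raises the barrier, counted from the reactant at its lowest located minimum, by 7.5 kcal/mol.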